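What sits on the reacting atoms in `C[c:2]1nc[cH:8][n:6][n:3]1.c1csc([C:9]#[CH:7])c1>>C[c:2]1nc[cH:8][cH:7][c:9]1-c1cccs1.[N:6]#[N:3]`? You have two molecules to read. In `C[c:2]1nc[cH:8][n:6][n:3]1`, a six-membered ring with three nitrogens, C2 carries the methyl group and lies between N3 and the third ring nitrogen, while C8 carries a hydrogen and is bonded to N6. In `[CH:7]#[C:9]c1cccs1`, C9 carries the thiophene ring, and C7, the end of the alkyne, carries a hydrogen. The step drawn here, read from left to right, is a Diels-Alder reaction of a triazine or pyridazine with an alkyne in which dinitrogen leaves in the same kinetic step. From the saddle point the path followed at this level leads down to the aromatic ring and dinitrogen and passes the bicyclic adduct's geometry without stopping at a minimum. Which bonds change? You can see that C2 and C8 stand opposite each other in the ring, and the two alkyne carbons bridge them: C2-C9 forms, and C8-C7 forms. C2-N3 breaks, and N6-C8 breaks. That frees N3 and N6 as `[N:6]#[N:3]`, and N3-N6 rises to a triple bond. What becomes of C9-C7? It drops from a triple bond to a ring bond. The new ring in `C[c:2]1nc[cH:8][cH:7][c:9]1-c1cccs1` is a pyridine: C2 bears the methyl group, C9 the thiophene ring, and C7 and C8 a hydrogen each. Geometries from B3LYP-D3(BJ)/def2-SVP; on them electronic energies in the gas phase, barriers from the separated molecules. 25.2 kcal/mol at M06-2X/def2-TZVP, 25.4 kcal/mol at ωB97M-V/def2-TZVP: this step's barrier moves by +0.2 kcal/mol between the two. The moves of 296 steps computed alike in its class have the median -0.5 kcal/mol; eight of ten moves range from -1.0 kcal/mol to -0.1 kcal/mol: this step lies over the upper end of that span. The class's median move, -0.5 kcal/mol, is slight, and the allowance is what counts; on a next step computed alike the M06-2X/def2-TZVP barrier and the class's median together estimate the barrier that ωB97M-V/def2-TZVP would give, allowance 0.5 kcal/mol: in the class itself that held for eight of ten or more of the steps. Left as they are, this step's two barriers are 0.2 kcal/mol apart; with the median added the sum reads 24.7 kcal/mol and misses by 0.7 kcal/mol: outside the allowance; for this one step adding the median widens the miss. This step is itself among the 296 steps counted.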